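`CC[S@@:6](=O)[O:5][CH2:3][C:9]#[C:7]C1CC1`

Five atoms, S6, O5, C3, C9 and C7, make up the ring at the saddle point of `CC[S@@:6](=O)[O:5][CH2:3][C:9]#[C:7]C1CC1>>CC[S@@:6](=O)(=[O:5])[C:7](C1CC1)=[C:9]=[CH2:3]`. As drawn, from left to right, this step is a [2,3] rearrangement of a propargyl sulfinate to an allenyl sulfone. What can be read from the drawing alone? On the left, O5 is bound to S6 and to C3, C3 is a methylene group on C9, and C9 is triply bonded to C7, which carries a cyclopropyl group. On the right, O5 has S6 as its only neighbour, and S6 is bound to C7. C7-S6 forms and C3-O5 breaks. C9-C3 rises to a double bond, and O5-S6 rises to a double bond. C7-C9 is drawn triple on the left and double on the right. S6 keeps its ethyl group and its other oxygen.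

The drawing ends there, and the energies are still open. How high does the saddle point stand above the reactant? Does the whole step cost energy or release it? How far does each answer differ from level to level? Any barrier quoted for this step is a barrier at some level, and a sceptic asks which one.

The saddle point and the minima on both sides were optimised at B3LYP-D3(BJ)/def2-SVP, and every other level here is a single point on those optimised structures. The setting, unless another is named: electronic energy, B3LYP-D3(BJ)/def2-SVP, the gas phase; a barrier is measured from the reactant at its lowest located minimum. The first answer on the height is a barrier above the reactant at its lowest located minimum, in electronic energy at B3LYP-D3(BJ)/def2-SVP in the gas phase that comes to 34.0 kcal/mol. For the whole step, the calculation has a reaction energy between the reactant and the product, each at its lowest located minimum, in electronic energy at B3LYP-D3(BJ)/def2-SVP in the gas phase that comes to 0.2 kcal/mol.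

What does B3LYP-D3(BJ)/6-31G(d) give on these structures? Here the step has a barrier above the reactant at its lowest located minimum, in electronic energy at B3LYP-D3(BJ)/6-31G(d)//B3LYP-D3(BJ)/def2-SVP in the gas phase that comes to 31.6 kcal/mol. Beside it stands a reaction energy between the reactant and the product, each at its lowest located minimum, in electronic energy at B3LYP-D3(BJ)/6-31G(d)//B3LYP-D3(BJ)/def2-SVP in the gas phase that comes to -3.9 kcal/mol. Set against B3LYP-D3(BJ)/def2-SVP, B3LYP-D3(BJ)/6-31G(d)//B3LYP-D3(BJ)/def2-SVP lowers the barrier, counted from the reactant at its lowest located minimum, by 2.4 kcal/mol, both in electronic energy in the gas phase.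

Now the basis set of the optimisation returns, with another functional: what has to be known for ωB97X-D/def2-SVP? The step now carries a barrier above the reactant at its lowest located minimum, in electronic energy at ωB97X-D/def2-SVP//B3LYP-D3(BJ)/def2-SVP in the gas phase that comes to 40.4 kcal/mol. And what sign does the whole step take there? The answer is a reaction energy between the reactant and the product, each at its lowest located minimum, in electronic energy at ωB97X-D/def2-SVP//B3LYP-D3(BJ)/def2-SVP in the gas phase that comes to -0.7 kcal/mol. Set against B3LYP-D3(BJ)/def2-SVP, ωB97X-D/def2-SVP//B3LYP-D3(BJ)/def2-SVP raises the barrier, counted from the reactant at its lowest located minimum, by 6.4 kcal/mol, both in electronic energy in the gas phase.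

One level remains, M06-2X/6-311+G(d,p), with another functional and another basis set at once. Which barrier belongs to it? The calculation arrives at a barrier above the reactant at its lowest located minimum, in electronic energy at M06-2X/6-311+G(d,p)//B3LYP-D3(BJ)/def2-SVP in the gas phase that comes to 40.2 kcal/mol. With it comes a reaction energy between the reactant and the product, each at its lowest located minimum, in electronic energy at M06-2X/6-311+G(d,p)//B3LYP-D3(BJ)/def2-SVP in the gas phase that comes to 1.1 kcal/mol. Set against B3LYP-D3(BJ)/def2-SVP, M06-2X/6-311+G(d,p)//B3LYP-D3(BJ)/def2-SVP raises the barrier, counted from the reactant at its lowest located minimum, by 6.2 kcal/mol, both in electronic energy in the gas phase. Outside that comparison, ωB97M-V/def2-TZVP, which benchmarks usually find more accurate, gives this step a barrier of 34.2 kcal/mol and a reaction energy of -12.5 kcal/mol on the same geometries. In electronic energy the step is therefore downhill, not uphill.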